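`C[S@@:2](=[O:5])[C:7](C)(C)[CH2:6]CC(F)F`

Which hydrogen goes to the oxygen in `C[S@:2](=[O:5])[C:7](C)([CH3:9])CCC(F)F`, one from a methyl group or one from the chain?

Let us begin with the drawing. The sulfur, S2, carries a methyl group, a double-bonded oxygen, O5, and the carbon C7. C7 has no hydrogen of its own: it bears two methyl groups and a chain of three carbons that ends in a difluoromethyl group. The hydrogens next to C7 sit on the two methyl carbons and on C6, the first carbon of the chain. That gives a fork with two branches.

One branch takes a methyl hydrogen: `C[S@:2](=[O:5])[C:7](C)(CCC(F)F)[CH3:9]>>C[S:2][OH:5].C[C:7](CCC(F)F)=[CH2:9]`. In this methyl hydrogen path, H9 leaves C9 for O5. H9-O5 forms, H9-C9 breaks and C7-S2 breaks, while C9-C7 gains double-bond character and S2-O5 drops from a double to a single bond. The products are `CSO` and the alkene `[CH2:9]=[C:7](C)CCC(F)F`, with a methyl group and the chain on C7.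

The other branch takes a methylene hydrogen: `C[S@@:2](=[O:5])[C:7](C)(C)[CH2:6]CC(F)F>>C[S:2][OH:5].C[C:7](C)=[CH:6]CC(F)F`. In this methylene hydrogen path, H6 leaves C6 for O5. H6-O5 forms, H6-C6 breaks and C7-S2 breaks, while C6-C7 gains double-bond character and S2-O5 drops from a double to a single bond. The products are `CSO` and the alkene `C[C:7](C)=[CH:6]CC(F)F`, with two methyl groups on C7 and the rest of the chain on C6. The two branches give the same sulfur product and part in the alkene. They are drawn from mirror images of the sulfoxide, but either enantiomer can take either path.

What can one say from the structures alone? One would expect the double bond to be developing already at the transition state. The forecaster reasoned that the extra alkyl substituent on C6 should stabilise that transition state. It thought that a secondary carbon-hydrogen bond would stretch more willingly than a primary one. The forecaster also expected a penalty on the methylene hydrogen path, with the chain on C6 lying almost eclipsed with a methyl group on C7. The forecaster judged that the electronic advantage would outweigh that penalty. The forecaster expected that the methylene hydrogen path would have the lower barrier.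

The level is ωB97M-V/def2-TZVP//B3LYP-D3(BJ)/def2-SVP in the gas phase, the energies are given in electronic energy and a barrier is counted from the reactant at its lowest located minimum, unless something else is named. On the two barriers, the blind forecast that the methylene hydrogen path would have the lower barrier does not hold: the barrier in electronic energy above the reactant at its lowest located minimum at ωB97M-V/def2-TZVP//B3LYP-D3(BJ)/def2-SVP in the gas phase on the methylene hydrogen path, 33.7 kcal/mol, and that on the methyl hydrogen path, 34.2 kcal/mol, are about the same.

Now let us follow the hydrogen on each path. For these bonds, bond orders are Wiberg bond orders in the IAO basis, at B3LYP-D3(BJ)/def2-SVP. Take the methyl group's hydrogen: H9-C9 has covered 49% of the way to its product bond order at the transition state of the methyl hydrogen path, and H9-O5 has covered 48% of the way to its product bond order. H9-C9 and H9-O5 are about equally far along at the transition state of the methyl hydrogen path. Now the hydrogen from the chain: H6-C6 has covered 49% of the way to its product bond order at the transition state of the methylene hydrogen path, and H6-O5 has covered 47% of the way to its product bond order. At the transition state of the methylene hydrogen path, H6-C6 and H6-O5 are about equally far along.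

Where does each saddle point stand along its path? The transition state is central in both paths. Set side by side, the two paths are about the same in the mean share of their change in bond order that the three forming and breaking bonds have made, the share of its change in bond order that C7-S2 has made and the synchronicity, all at the transition state.

So, back to your question of which hydrogen. The barrier in electronic energy above the reactant at its lowest located minimum at ωB97M-V/def2-TZVP//B3LYP-D3(BJ)/def2-SVP in the gas phase of the methyl hydrogen path and that of the methylene hydrogen path lie 0.5 kcal/mol apart, which counts as about the same. The methylene hydrogen path and the methyl hydrogen path lie too close to name a winner.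

The two alkenes can be compared as well: the reaction energy in electronic energy between the separate, relaxed molecules of the two sides at ωB97M-V/def2-TZVP//B3LYP-D3(BJ)/def2-SVP in the gas phase on the methylene hydrogen path, 16.3 kcal/mol, and that on the methyl hydrogen path, 17.3 kcal/mol, are about the same. Beside the barriers above stands a further pair: the barrier in electronic energy above the reactant at its lowest located minimum at B3LYP-D3(BJ)/def2-SVP in the gas phase on the methyl hydrogen path, 22.7 kcal/mol, is higher than that on the methylene hydrogen path, 21.6 kcal/mol.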